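`CC(=O)c1ccc(/[N:1]=[CH:6]/[CH:8]=[C:5](C)[CH3:4])cc1>>CC(=O)c1ccc([NH:1]/[CH:6]=[CH:8]\[C:5](C)=[CH2:4])cc1`

`COc1ccc(/[N:1]=[CH:6]/[CH:8]=[C:5](C)[CH3:4])cc1>>COc1ccc([NH:1]/[CH:6]=[CH:8]\[C:5](C)=[CH2:4])cc1`

One class holds both reactions shown: taken from left to right as drawn, either one is a [1,5] sigmatropic shift of hydrogen from a methyl group, cis to the imine carbon and facing the lone pair of nitrogen, to the nitrogen of a 1-azadiene, giving a dienamine.

Note to self: the reacting part is identical in both members, the chain N1, C6, C8, C5, C4 with H4 on C4. On the left-hand side each member is an imine: N1 is double-bonded to C6, C8 is double-bonded to C5, and C5 bears two methyl groups, with C4 as one of them and H4 as one of its hydrogens. On the right-hand side each member is a dienamine with the former H4 on N1 and C4 as a methylene end. Bonds to track: H4-N1 forms and H4-C4 breaks. C4-C5 rises to a double bond, and so does C8-C6. C5-C8 drops to a single bond, and so does C6-N1.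

The one group that changes from member to member is the aryl group on N1: a 4-acetylphenyl group in the 4-acetylphenyl member, a 4-methoxyphenyl group in the 4-methoxyphenyl member. On each side that aryl group is bonded directly to N1, an atom whose bonds change. The part that actually differs is the acetyl or methoxy group. On both sides it stands at the para position, opposite the ring carbon bonded to N1, and that puts it neither on nor next to an atom whose bonds change.

Either member's reaction energy is a difference between the reactant and the product, each at its lowest located minimum: right-hand side less left-hand side; lower means further towards the negative; at 1.0 kcal/mol or less apart, two reaction energies are too close to call; gas phase and electronic energy are common to the four reaction energies; the structures of reactants and products were optimised once, at B3LYP-D3(BJ)/def2-SVP, and both levels use them.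

For the reaction energy at B3LYP-D3(BJ)/def2-SVP the calculation returns 0.7 kcal/mol for the 4-acetylphenyl member and 2.7 kcal/mol for the 4-methoxyphenyl member: the 4-acetylphenyl member is lower in reaction energy by 2.0 kcal/mol.

At B3LYP-D3(BJ)/def2-TZVP the 4-acetylphenyl member shows a reaction energy of 1.0 kcal/mol, the 4-methoxyphenyl member one of 2.8 kcal/mol, so that the 4-acetylphenyl member lies 1.8 kcal/mol lower.

On paper, the 4-methoxyphenyl member's reaction forwards and the 4-acetylphenyl member's backwards add up to an exchange, whose energy is the 4-methoxyphenyl member's reaction energy less the 4-acetylphenyl member's.

The 4-acetylphenyl member's reaction energy shifts by +0.3 kcal/mol between B3LYP-D3(BJ)/def2-SVP and B3LYP-D3(BJ)/def2-TZVP; the 4-methoxyphenyl member's shifts by +0.1 kcal/mol: the difference goes from +2.0 kcal/mol to +1.8 kcal/mol, a change of 0.2 kcal/mol.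

In this class, where 57 pairs of 46 reactions are counted, the median shift of a reaction energy is 0.3 kcal/mol in size, the median change of a difference 0.2 kcal/mol; eight in ten differences change by 0.8 kcal/mol or less; a lower member is named at B3LYP-D3(BJ)/def2-SVP in 50 pairs; at B3LYP-D3(BJ)/def2-TZVP that member stays lower in 46, gives way in none, and the call is too close in 4; this pair was itself counted.

Given a further pair from this class, take the difference as it stands at B3LYP-D3(BJ)/def2-SVP and use that value at B3LYP-D3(BJ)/def2-TZVP: eight pairs out of ten stay within 0.8 kcal/mol; the ranking is kept in 46 of 50 ranked pairs; single reaction energies are shifted more, but less than twice as much: 0.3 kcal/mol against 0.2 kcal/mol in the median; the counts compare one setting with the other and give no verdict on either level.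

This pair's own difference changes by 0.2 kcal/mol between the two settings, within the rule's 0.8 kcal/mol; at B3LYP-D3(BJ)/def2-SVP as at B3LYP-D3(BJ)/def2-TZVP, the lower reaction energy belongs to the 4-acetylphenyl member.

How often such an estimate holds was counted on some computed cases of the class; for further cases it may hold less often.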